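The groups on and next to the reacting atoms can be read off the reaction as drawn: `CC[N+:4](=[CH2:7])[O-:1].C[C:5]#[C:8]Br>>CC[N:4]1[CH2:7][C:5](C)=[C:8](Br)[O:1]1`. The step drawn here, read from left to right, is a 1,3-dipolar cycloaddition of a nitrone to an alkyne. The nitrone `CC[N+:4](=[CH2:7])[O-:1]` has an ethyl group on N4, which bears the formal positive charge. O1 is bonded to N4 alone and bears the formal negative charge. C7 is the methylene end of the nitrone: it carries two hydrogens and no carbon group, and it is joined to N4 by a double bond. The alkyne `C[C:5]#[C:8]Br` has two different ends. C5 carries a methyl group, C8 carries a bromine atom, and the triple bond C5-C8 links the two. In the drawn product `CC[N:4]1[CH2:7][C:5](C)=[C:8](Br)[O:1]1` the methylene end C7 is bonded to the methyl-bearing C5, and O1 is bonded to the bromine-bearing C8. Two bonds form in this step, C7-C5 and O1-C8, and each joins one partner to the other. As drawn, C7-N4 drops to a single bond, and C5-C8 goes from a triple to a double bond. No bond breaks between the drawn structures: every atom of both partners is found in the product, and no hydrogen changes its place. The formal charges on N4 and O1 are gone from the drawn product, where N4 is a neutral ring nitrogen that still carries the ethyl group. O1 remains bonded to N4 and now has C8 as its second neighbour. C8 holds O1 and the bromine atom, and it is double-bonded to C5, which keeps its methyl group. C7 is now a ring methylene between N4 and C5. The product holds a single five-membered ring, running from O1 through N4, C7, C5 and C8 back to O1. The methyl group, the bromine atom and the ethyl group stand on that ring as substituents, on three different ring atoms, while O1 and C7 carry no carbon or halogen group. At the saddle point the reacting atoms form a ring of five atoms. Energies are electronic, at B3LYP-D3(BJ)/def2-SVP in the gas phase, counted from the complex of the two partners; how far a bond has come means the share made of its change in Wiberg bond order between the path's two ends. This step's barrier is 14.4 kcal/mol and its reaction energy -47.0 kcal/mol. The saddle point in numbers: C7-C5 2.23 Å (bond order 0.31) and O1-C8 2.14 Å (bond order 0.29). The 223 steps of its class, computed alike, have a median of 31% for how far the two forming bonds have come at the saddle point, and eight of ten lie between 28% and 33%; here it is 29% on the mean: this step lies at the lower edge of that span, within a point of its end. Of these steps the half with a reaction energy of -43.3 kcal/mol or under has its saddle points at a median of 29%, the other half at 32%: in this class the bonds have come less far at the saddle points of the more downhill steps; this step is of the more downhill half. Its class beside two others computed alike, in the order of their median reaction energies; each gives that median and the median of how far the bonds have come at the saddle points: this step's own class, 223 steps: -43.3 kcal/mol, 31%; 415 steps of the kind a 1,3-dipolar cycloaddition of a nitrone to an alkene: -20.9 kcal/mol, 39%; 382 steps of the kind an azide-tetrazole ring closure: +0.9 kcal/mol, 36%. Eight of ten or more of the steps of this step's class keep within 3 points of its median; allow for as much on a next step of the class; less far the more downhill that next step is. At the more reliable ωB97M-V/def2-TZVP the median reaction energy for the azide-tetrazole ring closure would be about -5 kcal/mol in place of +0.9 kcal/mol, so over half of the steps counted for it are downhill, not uphill.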